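At the reactant end of the path, before any bond has started to change, there are two unjoined molecules, a nitrile oxide and a cyclopentenone. The reaction as drawn is `C=C[C:6]#[N+:4][O-:7].COC(=O)[C:2]1=[CH:8]CCC1=O>>C=C[C:6]1=[N:4][O:7][C@@H:8]2CCC(=O)[C@:2]12C(=O)OC`. The step drawn here, read from left to right, is a 1,3-dipolar cycloaddition of a nitrile oxide to an alkene.

The nitrile oxide is `C=C[C:6]#[N+:4][O-:7]`. Its reacting chain runs C6, N4, O7: C6 is joined to N4 by a triple bond and N4 to O7 by a single bond, with the formal positive charge on N4 and the formal negative charge on O7. C6 carries one other substituent, a vinyl group, whose two carbons bear no label and appear unchanged in the product. The alkene partner is `COC(=O)[C:2]1=[CH:8]CCC1=O`, a ring of five carbons that holds the double bond C2-C8. C2 carries a methyl ester group, and its neighbour in the ring is the ketone carbon, so two carbonyl groups stand next to this alkene carbon. C8, the other alkene carbon, carries one hydrogen and a ring methylene group. A second ring methylene group links that one to the ketone carbon.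

Two bonds form, C6-C2 and O7-C8. Each joins one end of the chain to one end of the double bond: C6 goes to the ester-bearing carbon C2, and O7 goes to the hydrogen-bearing carbon C8. C6-N4 drops to a double bond, and C2-C8 drops to a single bond. N4-O7 is drawn as a single bond on both sides of the reaction, and the formal charges on N4 and O7 are gone in the product.

The product is `C=C[C:6]1=[N:4][O:7][C@@H:8]2CCC(=O)[C@:2]12C(=O)OC`. A new ring of five atoms closes through C6, N4, O7, C8 and C2, and it shares the C2-C8 bond with the carbon ring. C2 now has four carbon neighbours: C6, C8, the ketone carbon and the ester carbon. C8 has O7, C2, a ring methylene group and its hydrogen. The vinyl group stands on C6, the carbon of the new double bond to N4, and the ketone and the ester group appear unchanged. Both C2 and C8 are drawn as stereocentres.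

In the calculation, the reacting atoms form a ring of five atoms at the saddle point, and there a carbonyl group conjugated with the reacting double bond C2-C8 is s-cis to that bond.

At B3LYP-D3(BJ)/def2-SVP in the gas phase: electronic energies, counted from the complex of the two partners; a bond's progress is the share made of its change in Wiberg bond order between the path's two ends. 15.3 kcal/mol is the barrier, -27.1 kcal/mol the reaction energy. The saddle point has C6-C2 at 2.24 Å (bond order 0.26) and O7-C8 at 2.10 Å (bond order 0.32). At the saddle point the two forming bonds have come 31% of their way on the mean; its class, 1,461 steps computed alike, has a median of 26%, with eight of ten from 21% to 31%: this step lies at the upper edge of that span. Cut in two at their median reaction energy, -34.6 kcal/mol, these steps part so: the more downhill half has its saddle points at a median of 24%, the other half at 29%: in this class the bonds have come less far at the saddle points of the more downhill steps; this step is of the less downhill half. The 87 classes computed alike, cut in three by their median reaction energies: in the most downhill third (-107.9 kcal/mol to -31.5 kcal/mol) the classes' saddle points lie at a median of 27%, in the middle third at 39%, in the third at the uphill end (-9.5 kcal/mol to +39.7 kcal/mol) at 51%; this step's class, at -34.6 kcal/mol, is of the first third; for related steps textbooks know this direction, the more downhill the earlier the saddle point, as the Hammond postulate. On the same geometries the more reliable ωB97M-V/def2-TZVP gives this step a reaction energy of -35.9 kcal/mol. At ωB97M-V/def2-TZVP the median reaction energy for this step's class would be about -45 kcal/mol in place of -34.6 kcal/mol.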